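Reading the drawings first: `[CH2:4]=[CH:5][O:1][CH2:3]/[CH:6]=[CH:7]\CC#N` and `[CH2:4]=[CH:5][O:1][CH2:3]/[CH:6]=[CH:7]\c1ccncc1` are the same ether except for one group. O1 carries a vinyl end, C5 and C4, on one side and a chain C3, C6, C7 on the other, with a double bond between C6 and C7. The varied group stands on C7, an atom that gains a bond in the step. In the cyanomethyl member a methylene carbon stands between C7 and the cyano group; in the 4-pyridyl member a ring carbon is bonded straight to C7. C4-C7 forms and O1-C3 breaks. C5-O1 and C3-C6 rise to double bonds; C4-C5 and C6-C7 drop to single bonds. In both members the reacting atoms form a ring of six atoms, a chair, at the transition state.

The forecaster pictured a transition state whose breaking carbon-oxygen bond would run ahead of the forming carbon-carbon bond. It reasoned that the allyl half would carry radical and slightly cationic character centred on C7. It thought that the 4-pyridyl group on C7 would spread this character over its ring. The ground-state alkene should gain less from that conjugation than the transition state. The forecaster judged that the cyanomethyl group would act as a mildly withdrawing alkyl group, insulated by its saturated carbon. Its barrier should stay close to that of the plain parent ether. The forecaster concluded that the 4-pyridyl member would have the lower barrier by a definite gap.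

Unless something else is named, an energy here is an electronic energy at ωB97M-V/def2-TZVP on geometries from B3LYP-D3(BJ)/def2-SVP in the gas phase, and a barrier is counted from the reactant at its lowest located minimum. The blind forecast that the 4-pyridyl member would have the lower barrier does not hold: the barrier in electronic energy above the reactant at its lowest located minimum at ωB97M-V/def2-TZVP//B3LYP-D3(BJ)/def2-SVP in the gas phase for the cyanomethyl member, 33.3 kcal/mol, is lower than that for the 4-pyridyl member, 36.0 kcal/mol. On the size of the gap, the blind forecast of 1.5 kcal/mol for the gap by which the 4-pyridyl member would lie below the other, both barriers taken in electronic energy above the reactant at its lowest located minimum at ωB97M-V/def2-TZVP//B3LYP-D3(BJ)/def2-SVP in the gas phase, came out 4.2 kcal/mol too large. Going from the cyanomethyl group to the 4-pyridyl group on C7, the barrier in electronic energy above the reactant at its lowest located minimum at ωB97M-V/def2-TZVP//B3LYP-D3(BJ)/def2-SVP in the gas phase of the 4-pyridyl member lies 2.7 kcal/mol above that of the cyanomethyl member.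

Now the transition states. By bond order is meant the Wiberg bond order in the IAO basis, by charge the IAO charge, at B3LYP-D3(BJ)/def2-SVP. Back to C7, where the group stands. The bonds to ask about are C4-C7, then O1-C3. At the transition state of the cyanomethyl member, O1-C3 is further along than C4-C7, and at the transition state of the 4-pyridyl member, O1-C3 is further along than C4-C7. How evenly do the two bonds change? The synchronicity at the transition state of the 4-pyridyl member, 0.67, is smaller than that at the transition state of the cyanomethyl member, 0.74. The two members are about the same in the mean share of their change in bond order that the two forming and breaking bonds have made, the charge on C4, the charge on O1, the charge on C3 and the charge on C7, all at the transition state. Along the path, the transition state is central in both members.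

At the end of the step, the reaction energy in electronic energy between the separate, relaxed molecules of the two sides at ωB97M-V/def2-TZVP//B3LYP-D3(BJ)/def2-SVP in the gas phase for the cyanomethyl member, -19.7 kcal/mol, is lower than that for the 4-pyridyl member, -15.9 kcal/mol. For later reference, the barrier in electronic energy above the reactant at its lowest located minimum at B3LYP-D3(BJ)/def2-SVP in the gas phase for the 4-pyridyl member, 30.4 kcal/mol, is higher than that for the cyanomethyl member, 27.8 kcal/mol.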